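`C1[CH2:3][CH:5]1[OH:9].N=[C:8]=[NH:2]`

Six atoms make up the ring in which the bonds change at the saddle point: C3, C5, O9, H9, N2 and C8. What has to be known about the partners before any energy is asked for? The molecule `[OH:9][CH:5]1C[CH2:3]1` carries its hydroxyl group on C5, a member of a three-membered ring, and `N=[C:8]=[NH:2]` offers C8 with a double bond to N2. Which bonds have to change to reach `[H]/N=[C:8](/[NH2:2])[CH2:3]C[CH:5]=[O:9]`? C3-C8 forms and N2-H9 forms. C3-C5 breaks, which opens the three-membered ring, and O9-H9 breaks. C5-O9 rises to a double bond, and C8-N2 drops to a single bond.

The saddle point and the minima on both sides were optimised at B3LYP-D3(BJ)/def2-SVP in gas phase, and every other level here is a single point on those geometries. A careful reader asks two things of any barrier for this step. What does each level give for it? And how far does each number lie from that of the geometry's own level?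

What follows is electronic energy at B3LYP-D3(BJ)/def2-SVP in the gas phase wherever nothing else is named, with each barrier counted from the separated molecules. For this saddle point the calculation gives a barrier of 38.5 kcal/mol in electronic energy above the separated molecules at B3LYP-D3(BJ)/def2-SVP in the gas phase. The next single point brings a barrier of 44.1 kcal/mol in electronic energy above the separated molecules at B3LYP/def2-SVP//B3LYP-D3(BJ)/def2-SVP in the gas phase. What comes of another functional on another basis set? One answer is a barrier of 48.9 kcal/mol in electronic energy above the separated molecules at M06-2X/def2-TZVP//B3LYP-D3(BJ)/def2-SVP in the gas phase. And a further functional on that same basis set? That single point brings a barrier of 48.0 kcal/mol in electronic energy above the separated molecules at ωB97M-V/def2-TZVP//B3LYP-D3(BJ)/def2-SVP in the gas phase.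

Now the distance of each from the geometry's own level, in the same order. Going from B3LYP-D3(BJ)/def2-SVP to B3LYP/def2-SVP//B3LYP-D3(BJ)/def2-SVP, in electronic energy in the gas phase, raises the barrier, counted from the separated molecules, by 5.5 kcal/mol. Next, going from B3LYP-D3(BJ)/def2-SVP to M06-2X/def2-TZVP//B3LYP-D3(BJ)/def2-SVP, in electronic energy in the gas phase, raises the barrier, counted from the separated molecules, by 10.3 kcal/mol. Finally, going from B3LYP-D3(BJ)/def2-SVP to ωB97M-V/def2-TZVP//B3LYP-D3(BJ)/def2-SVP, in electronic energy in the gas phase, raises the barrier, counted from the separated molecules, by 9.5 kcal/mol.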